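`[H]/[N:9]=[C:2](/N)C[CH2:4][C:1](=O)C(=O)O`

Start with the ring of four atoms in which the bonds change at the saddle point: C2, C4, C1 and N9, in that order round the ring. Now write the step down: `[H]/[N:9]=[C:2](/N)C[CH2:4][C:1](=O)C(=O)O>>N[C:2]1([NH:9][C:1](=O)C(=O)O)C[CH2:4]1`. Sorted by what happens to the bonds, this step stands with steps that start from one molecule, from a public data set, recomputed at one level, in which likewise a carbon-carbon bond forms, a carbon-nitrogen bond forms, a carbon-carbon bond breaks and a carbon-nitrogen double bond becomes a single bond. For the class it counts which bonds change and which of them share an atom, nothing else in the molecule; no member has more than 10 non-hydrogen atoms.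

What is the reactant? It is one open chain. At one end stands C2, which carries an amino group and a double bond to N9, and N9 bears one hydrogen. C2 is joined to a methylene carbon, that carbon to a second methylene carbon, C4, and C4 to C1, a ketone carbon. The carboxylic acid group sits on C1 and closes the chain.

Which atoms pair up? You can read the pairs off the ring of the opening. C2 and C4 stand one methylene carbon apart along the chain, and C2-C4 forms as a new bond. N9 and C1 are the other pair, and N9-C1 forms as well. The bond C4-C1 breaks, and C2-N9 drops to a single bond.

What is new in the product? You now have a three-membered carbon ring made of C2, C4 and the methylene carbon between them. C2 bears the amino group and N9 on this ring. N9 links C2 to C1, and C1 is now an amide carbon that carries its oxygen and the carboxylic acid group.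

The two barriers are taken from the minimum at the reactant end of the path; one level serves throughout, B3LYP-D3(BJ)/def2-SVP in the gas phase, for geometries and harmonic frequencies too; in this class one molecule passes through the saddle point. Vibrations keep half a quantum each even at absolute zero: the zero-point energy; its change on the way to the saddle point goes into the barrier. With zero-point energy the barrier of this step reads 50.6 kcal/mol, in electronic energy 51.9 kcal/mol: they differ by the correction, -1.3 kcal/mol. 99 of this class's steps give a median correction of -2.4 kcal/mol; their middle four fifths span -3.3 kcal/mol to -1.5 kcal/mol; the step told here lies over that range. A margin of 0.9 kcal/mol around the electronic barrier less 2.4 kcal/mol took in at least four in five of these steps: keep it for a further step. For this step the median correction gives 49.5 kcal/mol, the computed barrier 50.6 kcal/mol: a gap of 1.1 kcal/mol, outside the margin.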